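Question: which bonds change between the labelled atoms in this step, and what barrier does the calculation give for it? Read off the structures in `CC(=O)[C:7](=[O:9])[C@@H:8](C)[Si:1](C)(C)C>>CC(=O)/[C:7]([O:9][Si:1](C)(C)C)=[CH:8]\C`, C8 carries one hydrogen, one methyl group and a trimethylsilyl group, whose silicon is Si1, while its neighbour C7 carries the carbonyl oxygen O9 and an acetyl group. As drawn, from left to right, this step is a 1,3-shift of a silyl group from carbon to oxygen. The reactant holds two neighbouring carbonyl groups, the one at C7 and the one in the acetyl group. Si1 is bonded to four carbons, namely C8 and three methyl carbons, and it stands two bonds from C7 and three bonds from O9. O9 has no bond to any atom except C7 in the reactant. The four different substituents on C8 make it a stereocentre. Both species are neutral and have the same atoms, so this is the isomerisation of one molecule, with no second partner. Si1-O9 forms and Si1-C8 breaks, so the silyl group passes from carbon to oxygen with its three methyl groups still on silicon. C8-C7 rises to a double bond, and C7-O9 drops to a single bond. The acetyl group stays attached to C7 and keeps its carbonyl group as drawn. The product `C/[CH:8]=[C:7](/[O:9][Si:1](C)(C)C)C(C)=O` has a silyloxy group and the acetyl group on C7, with one hydrogen and one methyl group on C8. Its stereocentre is gone, and the new double bond is drawn with the acetyl and methyl groups on one side. On geometries from B3LYP-D3(BJ)/def2-SVP throughout: electronic energies in the gas phase, with barriers from the reactant at its lowest located minimum. The barrier of this step: 34.8 kcal/mol at B3LYP-D3(BJ)/def2-SVP; 33.4 kcal/mol at B3LYP-D3(BJ)/def2-TZVP; the move, -1.4 kcal/mol. Eight of ten of the 118 steps of its class computed alike show a move between -2.1 kcal/mol and -1.2 kcal/mol, with a median of -1.6 kcal/mol: this step lies inside that span. For a next step of this class computed alike: add the class's median to the barrier at B3LYP-D3(BJ)/def2-SVP and allow for 0.5 kcal/mol: in eight of ten or more of these steps the sum lay that near the barrier at B3LYP-D3(BJ)/def2-TZVP. On this step itself 34.8 kcal/mol with the median added gives 33.2 kcal/mol, 0.2 kcal/mol from the 33.4 kcal/mol at B3LYP-D3(BJ)/def2-TZVP: within that allowance; with nothing added the two barriers lie 1.4 kcal/mol apart; this step is itself among the 118 steps counted.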